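How high is the climb for the step below, and what does its transition state look like?

Let us begin with what a forecaster could see, and what not: it could see the drawn structures, the bonds that change, the level and the medium, and it could see no number of the calculation. So start where it started, with the step as drawn: `FC(F)(F)[C:2]1=[C:8](c2cccc(Cl)c2)[CH2:9][N:4]=[N:7][CH2:3]1>>FC(F)(F)[C:2]([C:8](c1cccc(Cl)c1)=[CH2:9])=[CH2:3].[N:4]#[N:7]`

The step drawn here, read from left to right, is a retro-Diels-Alder loss of dinitrogen from a 3,6-dihydropyridazine to a diene.

Read the drawing slowly before reaching for any energy. The reactant holds a six-membered ring with two nitrogens side by side. Its ring atoms run C2, C8, C9, N4, N7, C3. C2 carries the trifluoromethyl group, and C8 carries the chloroaryl group. C9 and C3 are methylene carbons, each bonded to one nitrogen. Two bonds break, C9-N4 and C3-N7. On the way to the drawn products, C9-C8 rises to a double bond, C2-C3 rises to a double bond, C8-C2 drops to a single bond, and N7-N4 rises to a triple bond.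

Now follow the forecaster through that drawing. The forecaster reasoned that the barrier would depend on how well the ring could stretch both carbon-nitrogen bonds during the pi reorganisation. It expected the aryl group and the trifluoromethyl group to stabilise the developing allylic character, and on those lines it guessed a barrier for the step. The forecaster expected the two methylene ends to behave nearly alike. It thought C9-N4 should be a little longer than C3-N7 because the aryl group on C8 should accommodate partial radical or allylic character, but that premise is mistaken: breaking C9-N4 makes C8 the middle carbon of an allyl unit, whose radical character lies on the ends, C9 and C2. The forecaster reasoned that dinitrogen would be a very stable fragment to leave, so that the driving force should be large. It argued that such a strong driving force should bring the transition state on with both bonds stretched only moderately. The forecaster concluded that the transition state should be early.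

Now we can turn to the calculation, taking the energies before anything else. Unless something else is named, an energy here is an enthalpy at ωB97M-V/def2-TZVP on geometries from B3LYP-D3(BJ)/def2-SVP in the gas phase, and a barrier is counted from the reactant at its lowest located minimum. Across the whole step the calculation has a reaction energy of -38.5 kcal/mol in enthalpy between the separate, relaxed molecules of the two sides at ωB97M-V/def2-TZVP//B3LYP-D3(BJ)/def2-SVP in the gas phase. For the climb itself it gives a barrier of 11.2 kcal/mol in enthalpy above the reactant at its lowest located minimum at ωB97M-V/def2-TZVP//B3LYP-D3(BJ)/def2-SVP in the gas phase. The blind forecast of 32.0 kcal/mol for the barrier in enthalpy above the reactant at its lowest located minimum at ωB97M-V/def2-TZVP//B3LYP-D3(BJ)/def2-SVP in the gas phase came out 20.8 kcal/mol too high.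

Next come the two breaking bonds, one at a time. The path opens with a C9-N4 distance of 1.50 Å at the reactant end of the path and comes to a C9-N4 distance of 1.84 Å at the transition state. The forecast of 2.16 Å for C9-N4 came out 0.32 Å too long. For the other carbon-nitrogen bond, the path opens with a C3-N7 distance of 1.51 Å at the reactant end of the path and comes to a C3-N7 distance of 1.84 Å at the transition state. The forecast of 2.10 Å for C3-N7 came out 0.26 Å too long.

Distances are only part of the answer, so let us also look at the electrons. A word on the measures used from here on: the charges are IAO charges and the bond orders are of Wiberg's kind, in the IAO basis, at B3LYP-D3(BJ)/def2-SVP. The two breaking bonds stand at C9-N4 with a bond order of 0.58 at the transition state and C3-N7 with a bond order of 0.57. In the carbon frame the optimised structure has C9-C8 with a bond order of 1.28, C2-C3 with a bond order of 1.29 and C8-C2 with a bond order of 1.46. Between the two nitrogens it has N7-N4 with a bond order of 2.38.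

The charges are worth reading in pairs, atom by atom. The reactant end of the path holds a charge of -0.19 e on C9 at the reactant end of the path and a charge of -0.09 e on N4. The transition state holds a charge of -0.21 e on C9 at the transition state and a charge of -0.05 e on N4.

That leaves the look of the transition state, which was the second half of your question. The path runs in one stage. Along the path C3-N7 and C9-N4 change together. At the transition state, C3-N7 and C9-N4 are about equally far along. The two breaking bonds have made 40% of their change in bond order on average at the transition state. The blind forecast that the transition state would be early does not hold: the saddle point is central.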